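`Fc1ccc([C:2]2=[C:9](C(F)(F)F)[C@H:1]3CC[C@@H:6]2[C:4]3=[O:7])cc1`

Look at C6-C4 and C1-C4 in this reaction: `Fc1ccc([C:2]2=[C:9](C(F)(F)F)[C@H:1]3CC[C@@H:6]2[C:4]3=[O:7])cc1>>[O+:7]#[C-:4].Fc1ccc([C:2]2=[CH:6]CC[CH:1]=[C:9]2C(F)(F)F)cc1`. As drawn, from left to right, this step is a cheletropic loss of carbon monoxide from a cyclic ketone to a diene.

What happens to those two bonds? Both break, and C4 is then bonded to O7 alone. Does any new bond join two atoms that were unbonded on the left? None does: every new feature of the drawing lies in the order of a bond already there.

Take the molecule on the left. It is a bicyclic ketone: a six-membered carbon ring holding C1, C9, C2, C6 and two methylene carbons, spanned across C1 and C6 by the one-atom bridge C4, which carries the carbonyl oxygen O7. The ring has one double bond, C2-C9. C2 bears a para-fluorophenyl group and C9 a trifluoromethyl group. C1 and C6, the two bridgeheads, each carry one hydrogen and are drawn as stereocentres.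

And the right-hand side? Two molecules stand there. One is carbon monoxide, with C4 and O7 joined by a triple bond, a formal negative charge on C4 and a formal positive charge on O7. The other is a six-membered ring with no bridge, the diene. C6-C2 rises to a double bond, C9-C1 rises to a double bond, and C2-C9 drops to a single bond. The para-fluorophenyl and trifluoromethyl groups now stand on the inner carbons of the diene, with C6 and C1 as its outer ends. Neither C1 nor C6 is a stereocentre on this side.

A single level serves throughout, B3LYP-D3(BJ)/def2-SVP in the gas phase, for geometries and harmonic frequencies too; a reaction energy here is the product side's energy less the reactant side's, taken between the separate, relaxed molecules of the two sides; throughout this class one molecule becomes two; free energies are for ideal gases at 298.15 K, each species at 1 atm. The correction of this step is -15.2 kcal/mol: its reaction energy is 12.9 kcal/mol in electronic energy and -2.3 kcal/mol in free energy. -12.4 kcal/mol is the entropy term by itself: splitting one molecule into two trades vibration for translation and rotation; beside the entropy term stands -2.8 kcal/mol of zero-point energy and thermal enthalpy. Leaving the class aside and counting all 8,144 computed steps in which one molecule becomes two, none larger than 24 non-hydrogen atoms, the corrections centre on a median of -15.1 kcal/mol, with four in five between -17.1 kcal/mol and -13.3 kcal/mol; for a similar step of a class not counted here: take 15.1 kcal/mol off its electronic reaction energy; margin 2.0 kcal/mol. That margin comes from the steps counted, most of which lose a small molecule, and does not hold for every class: many steps that split a molecule take off about 18 kcal/mol. For the 454 steps counted in this class alone the correction has a median of -14.8 kcal/mol and spans -15.3 kcal/mol to -14.1 kcal/mol in four cases of five; this step lies inside that range. The finer rule puts the reaction energy in free energy of a further step of the class at its electronic reaction energy less 14.8 kcal/mol, margin 0.7 kcal/mol, that range's farthest reach from its median; what the margin covers is the correction's spread, not the error of a reaction energy. Worked on this step, the rule by the count of molecules gives -2.2 kcal/mol; computed: -2.3 kcal/mol; 0.1 kcal/mol apart, inside the count's margin of 2.0 kcal/mol. The class's rule on this step: 12.9 kcal/mol less 14.8 kcal/mol gives -1.9 kcal/mol, 0.4 kcal/mol from the computed -2.3 kcal/mol, inside the class's margin of 0.7 kcal/mol; the nearer estimate is the coarser one. This step's electronic reaction energy is better taken from ωB97M-V/def2-TZVP, which on the same geometries gives +8.4 kcal/mol.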